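The bonds to be made and broken carry their labels in this drawing: `CC[N+:1](=[CH2:8])[O-:3].C[C:5](C)=[N:4]C(F)(F)F>>CC[N:1]1[CH2:8][C:5](C)(C)[N:4](C(F)(F)F)[O:3]1`. The step drawn here, read from left to right, is a 1,3-dipolar cycloaddition of a nitrone to an imine. This way round is one of two ways in which these two partners could add; calculation alone does not settle which way such partners take in an experiment. The nitrone has its nitrogen, N1, carrying an ethyl group and a positive charge. N1 holds a double bond to C8, a methylene end, and a single bond to O3, which carries the negative charge. The imine has its double bond between C5 and N4. C5 carries two methyl groups, and N4 carries the trifluoromethyl group. Two bonds form: C8-C5 joins the methylene end of the nitrone to the imine carbon, and O3-N4 joins the nitrone oxygen to the imine nitrogen. No bond breaks. C8-N1 drops to a single bond, and C5-N4 drops to a single bond too. The product is a ring of five atoms with no formal charges, running N1, C8, C5, N4, O3. In it, O3 is bonded to two nitrogens, N1 and N4. C5 has four single bonds, to C8, N4 and the two methyl carbons. N4 has three single bonds, to C5, O3 and the trifluoromethyl carbon. The zero of every barrier is the separated molecules; every structure stays as optimised in the gas phase; a solvent model changes the energy alone; the barriers told here are electronic energies, all at B3LYP-D3(BJ)/def2-SVP. The barrier of this step is 15.3 kcal/mol in the gas phase, 15.8 kcal/mol in a conductor-like polarizable continuum model of toluene: a change of +0.5 kcal/mol. Among the steps counted for the class, 63 in all, the barrier shifts by a median of +1.9 kcal/mol, in eight of ten steps by +1.2 kcal/mol to +2.5 kcal/mol; this step, itself not counted, lies below that span; this step carries the note above, and most steps with such a note were left out of such counts. With a further step of the class in view, add 1.9 kcal/mol to the value in the gas phase, and the result estimates that step's barrier in the conductor-like model of toluene; the margin on that is 0.7 kcal/mol, the farthest that the span runs from its median; such a margin leaves the continuum model's own error aside. On the present step 15.3 kcal/mol plus 1.9 kcal/mol comes out at 17.2 kcal/mol; the calculation in the conductor-like model of toluene gives 15.8 kcal/mol, a distance of 1.4 kcal/mol, outside the margin; with nothing added the gap would be 0.5 kcal/mol: on this step the rule does worse than leaving the barrier as it is.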